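The question is which bonds change in the step below and what the calculation says of its barrier. In the alkyne `CCOC(=O)C[C:1]#[CH:9]`, C1 is the inner carbon of the triple bond and carries a methylene group, which joins it to the ethyl ester group; C9 is the terminal carbon, with one hydrogen of its own. In the sulfenic acid `C[S:3][OH:2]`, S3 carries a methyl group and O2, and O2 carries H2. The reaction as drawn is `CCOC(=O)C[C:1]#[CH:9].C[S:3][OH:2]>>CCOC(=O)C[C:1](=[CH2:9])[S@:3](C)=[O:2]`. As drawn, from left to right, this step is a syn addition of a sulfenic acid to an alkyne over five centres, giving the vinyl sulfoxide. Two bonds form, C9-H2 and C1-S3, and one breaks, O2-H2. H2 passes from O2 to C9. C9-C1 is drawn as a triple bond in the alkyne and as a double bond in the product. In the product, C9 is a methylene end with two hydrogens, the former H2 among them. S3 there carries the methyl group and C1, has O2 drawn double-bonded to it, and is drawn with a defined configuration. Barriers are told in electronic energy, at B3LYP-D3(BJ)/def2-SVP; barriers are heights above the separated molecules; the structures are the gas-phase ones throughout, and a solvent model is laid on them in single-point calculations. In the gas phase this step's barrier is 3.8 kcal/mol; in a conductor-like polarizable continuum model of acetonitrile it is 8.8 kcal/mol: the change of medium shifts the barrier by +5.0 kcal/mol. Taking the 338 counted steps of the class together, a median shift of +3.0 kcal/mol is found, and a span of +2.3 kcal/mol to +3.7 kcal/mol for eight of ten; this step, itself counted, lies above that span. Where a further step of this class comes in, add 3.0 kcal/mol to its barrier in the gas phase to estimate the one in the conductor-like model of acetonitrile, plus or minus 0.7 kcal/mol, the farthest that the span runs from its median; the margin speaks of the shift alone and leaves open whether the continuum model is right. With this step's own numbers the rule reads 3.8 kcal/mol plus 3.0 kcal/mol, or 6.8 kcal/mol, while the conductor-like model of acetonitrile gives 8.8 kcal/mol; the gap, 2.0 kcal/mol, lies outside the margin; with nothing added the gap would be 5.0 kcal/mol.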